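The forecaster saw the structures, the bonds that change, the level and the medium, and it saw no number of the calculation. It had no barrier, no bond length, no bond order and no reaction energy in front of it. The step in question is `CCO[C:2]1=[CH:5][CH:9]=[CH:7][CH2:4][S:6]1>>CCO[C:2](/[CH:5]=[CH:9]\[CH:7]=[CH2:4])=[S:6]`.

As drawn, from left to right, this step is a six-electron ring opening of a 2H-thiopyran, in which the bond from sulfur to the saturated ring carbon breaks, to an open-chain thiocarbonyl compound with a cis middle double bond.

The drawing alone settles the connectivity. In the reactant, a six-membered ring runs through S6, C2, C5, C9, C7 and C4, with the ethoxy group on C2 and two hydrogens on C4. S6-C4 breaks, which leaves C4 as a methylene end and S6 as the sulfur of a thiocarbonyl on C2. S6-C2, C4-C7 and C9-C5 each rise to a double bond, while C5-C2 and C7-C9 each drop to a single bond.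

From these structures the forecaster reasoned that the electrons would reorganise in concert through the ring atoms. Donation from the ether oxygen into the developing thiocarbonyl should pull the barrier down somewhat. The forecaster thought a carbon-sulfur double bond weak compared with a carbonyl, and it expected an opening close to thermoneutral or mildly uphill. From these opposing effects the forecaster inferred a single figure for the barrier. The long, polarisable bond from sulfur to C4 should lengthen easily, and the forecaster pictured S6-C4 well stretched at the saddle point. The forecaster assumed a synchronous array and a near-thermoneutral step, and it concluded that the transition state would sit in the middle of the path.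

The calculation comes next. Here the level is ωB97M-V/def2-TZVP//B3LYP-D3(BJ)/def2-SVP in the gas phase, energies are told in electronic energy and a barrier is measured from the reactant at its lowest located minimum, save where something else is named. The saddle point on this path carries a single imaginary frequency of 361i cm-1. The climb to it is a barrier that comes to 26.1 kcal/mol in electronic energy above the reactant at its lowest located minimum at ωB97M-V/def2-TZVP//B3LYP-D3(BJ)/def2-SVP in the gas phase. The blind forecast of 27.0 kcal/mol for the barrier in electronic energy above the reactant at its lowest located minimum at ωB97M-V/def2-TZVP//B3LYP-D3(BJ)/def2-SVP in the gas phase turned out 0.9 kcal/mol too high, which counts as a hit. For the two ends of the step, the calculation has a reaction energy of 6.4 kcal/mol in electronic energy between the reactant and the product, each at its lowest located minimum at ωB97M-V/def2-TZVP//B3LYP-D3(BJ)/def2-SVP in the gas phase.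

The geometry of the bond that breaks is the next question. The optimised structures have S6-C4 measuring 1.84 Å at the reactant end of the path and S6-C4 measuring 2.42 Å at the transition state. The forecast of 2.30 Å for S6-C4 turned out 0.12 Å too short, which counts as a hit.

Charges and bond orders describe the same two atoms and the rest of the ring. The bond orders are of Wiberg's kind, in the IAO basis and the charges are IAO charges, at B3LYP-D3(BJ)/def2-SVP. The sulfur end of the bond has 0.12 e on S6 at the reactant end of the path and -0.12 e on S6 at the transition state. The carbon end has -0.31 e on C4 at the reactant end of the path and -0.20 e on C4 at the transition state.

The saddle point itself has an S6-C4 bond order of 0.41. Around the ring stand an S6-C2 bond order of 1.36, a C4-C7 bond order of 1.46 and a C9-C5 bond order of 1.44. The remaining two ring bonds show a C7-C9 bond order of 1.38 and a C5-C2 bond order of 1.30. Along the path the bonds change in one stage. S6-C4 has made 62% of its change in bond order at the transition state. Concerning the position of the saddle point along the path, the blind forecast that the transition state would be central does not hold: the transition state is late.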